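Bonds to track in `C/[C:6]([CH3:9])=[CH:3]/[CH:8]=[N:5]/c1cccc(C(F)(F)F)c1>>C[C:6](=[CH2:9])/[CH:3]=[CH:8]\[NH:5]c1cccc(C(F)(F)F)c1`: H9-N5 has to form and H9-C9 has to break. So H9 leaves the methyl carbon C9 and ends up on the imine nitrogen N5, at the other end of the chain C9, C6, C3, C8, N5. Reading the two drawings, the rest of the chain changes as well: C9-C6 rises to a double bond, C3-C8 rises to a double bond, C6-C3 drops to a single bond and C8-N5 drops to a single bond. Nitrogen keeps its aryl group throughout, a benzene ring with a trifluoromethyl group meta to N5, and no bond of that ring changes in the drawing. The second methyl group on C6 also stays as it is.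

The step drawn here, read from left to right, is a [1,5] sigmatropic shift of hydrogen from a methyl group, cis to the imine carbon and facing the lone pair of nitrogen, to the nitrogen of a 1-azadiene, giving a dienamine.

All the structures here belong to one level: the saddle point and the minima on both sides were optimised at B3LYP-D3(BJ)/def2-SVP. Every other level below is a single point on those geometries. Questions to keep open: how far does the barrier for moving H9 differ from level to level, which way does each shift go, and what reaction energy comes with each level?

The setting, unless another is named: electronic energy, B3LYP-D3(BJ)/def2-SVP, the gas phase; a barrier is measured from the reactant at its lowest located minimum.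

Shifts before barriers. Start by keeping the functional and changing only the basis set. In electronic energy in the gas phase, the change from B3LYP-D3(BJ)/def2-SVP to B3LYP-D3(BJ)/def2-TZVP//B3LYP-D3(BJ)/def2-SVP raises the barrier, counted from the reactant at its lowest located minimum, by 1.6 kcal/mol. Now a different functional on the starting basis set. In electronic energy in the gas phase, the change from B3LYP-D3(BJ)/def2-SVP to PBE0-D3(BJ)/def2-SVP//B3LYP-D3(BJ)/def2-SVP lowers the barrier, counted from the reactant at its lowest located minimum, by 2.1 kcal/mol. Next, that same functional on the basis set from the first change. In electronic energy in the gas phase, the change from B3LYP-D3(BJ)/def2-SVP to PBE0-D3(BJ)/def2-TZVP//B3LYP-D3(BJ)/def2-SVP moves the barrier, counted from the reactant at its lowest located minimum, by 0.7 kcal/mol, which counts as about the same. Two levels remain, each with a functional of its own, both on that same basis set. In electronic energy in the gas phase, the change from B3LYP-D3(BJ)/def2-SVP to ωB97M-V/def2-TZVP//B3LYP-D3(BJ)/def2-SVP raises the barrier, counted from the reactant at its lowest located minimum, by 3.9 kcal/mol. For the last level, in electronic energy in the gas phase, the change from B3LYP-D3(BJ)/def2-SVP to ωB97X-D/def2-TZVP//B3LYP-D3(BJ)/def2-SVP raises the barrier, counted from the reactant at its lowest located minimum, by 3.1 kcal/mol.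

Now the barriers themselves, in the same order of levels, with the starting level in front. One set of structures, the saddle point and the minima on both sides as optimised at B3LYP-D3(BJ)/def2-SVP, gives a barrier in electronic energy above the reactant at its lowest located minimum in the gas phase of 25.3 kcal/mol at B3LYP-D3(BJ)/def2-SVP, 26.9 kcal/mol at B3LYP-D3(BJ)/def2-TZVP, 23.2 kcal/mol at PBE0-D3(BJ)/def2-SVP, 24.6 kcal/mol at PBE0-D3(BJ)/def2-TZVP, 29.2 kcal/mol at ωB97M-V/def2-TZVP and 28.4 kcal/mol at ωB97X-D/def2-TZVP.

Now the other end of the path: the reactant and the product, read at the same six levels, in the same order. The step comes with a reaction energy of 1.7 kcal/mol at B3LYP-D3(BJ)/def2-SVP in the gas phase, in electronic energy, between the reactant and the product, each at its lowest located minimum. Then stands a reaction energy of 2.0 kcal/mol at B3LYP-D3(BJ)/def2-TZVP//B3LYP-D3(BJ)/def2-SVP in the gas phase, in electronic energy, between the reactant and the product, each at its lowest located minimum. Next is a reaction energy of 1.0 kcal/mol at PBE0-D3(BJ)/def2-SVP//B3LYP-D3(BJ)/def2-SVP in the gas phase, in electronic energy, between the reactant and the product, each at its lowest located minimum. After that comes a reaction energy of 1.5 kcal/mol at PBE0-D3(BJ)/def2-TZVP//B3LYP-D3(BJ)/def2-SVP in the gas phase, in electronic energy, between the reactant and the product, each at its lowest located minimum. The two remaining levels give a reaction energy of 2.6 kcal/mol at ωB97M-V/def2-TZVP//B3LYP-D3(BJ)/def2-SVP in the gas phase, in electronic energy, between the reactant and the product, each at its lowest located minimum and a reaction energy of 2.1 kcal/mol at ωB97X-D/def2-TZVP//B3LYP-D3(BJ)/def2-SVP in the gas phase, in electronic energy, between the reactant and the product, each at its lowest located minimum.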